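What has to be made and what has to be broken in `COC(=O)C[C-:6]([N+:3]#[C:4]C)[CH:10]=[C:7](C)[CH3:9]>>COC(=O)C[C:6](/[N:3]=[CH:4]/C)=[CH:10]/[C:7](C)=[CH2:9]`? H9-C9 breaks and H9-C4 forms, so one hydrogen passes from the methyl carbon C9 to C4, the carbon that carries the other methyl group and stands triple-bonded to N3 as drawn. As drawn, the chain from C9 to C4 runs through C7, C10, C6 and N3. The drawing demands more than the move of that hydrogen: C9-C7 rises to a double bond, C10-C6 rises to a double bond, C7-C10 drops to a single bond, and N3-C4 drops to a double bond. The step drawn here, read from left to right, is a [1,6] shift of hydrogen from a methyl group, cis to the dipole on the far carbon of the vinyl group, to the nitrile carbon of a C-vinyl nitrile ylide, giving a 2-azatriene.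

The saddle point and the minima on both sides were optimised at B3LYP-D3(BJ)/def2-SVP, and each further level is a single point on those structures. A sceptic wants two things settled before quoting any barrier for this step. What does each level do to the number, and what number stands at each level?

A convention has to come before any figure: unless something else is named, an energy here is an electronic energy at B3LYP-D3(BJ)/def2-SVP in the gas phase and a barrier is counted from the reactant at its lowest located minimum. Take two basis sets under one functional. Set against B3LYP-D3(BJ)/def2-SVP, M06-2X/6-31G(d)//B3LYP-D3(BJ)/def2-SVP raises the barrier, counted from the reactant at its lowest located minimum, by 2.1 kcal/mol; both barriers are in electronic energy in the gas phase. For the second basis set, set against B3LYP-D3(BJ)/def2-SVP, M06-2X/6-311+G(d,p)//B3LYP-D3(BJ)/def2-SVP raises the barrier, counted from the reactant at its lowest located minimum, by 2.8 kcal/mol; both barriers are in electronic energy in the gas phase. Three levels remain, one functional after another. For the third level of this round, set against B3LYP-D3(BJ)/def2-SVP, PBE0-D3(BJ)/def2-TZVP//B3LYP-D3(BJ)/def2-SVP lowers the barrier, counted from the reactant at its lowest located minimum, by 1.3 kcal/mol; both barriers are in electronic energy in the gas phase. For the fourth, set against B3LYP-D3(BJ)/def2-SVP, ωB97X-D/def2-TZVP//B3LYP-D3(BJ)/def2-SVP raises the barrier, counted from the reactant at its lowest located minimum, by 1.8 kcal/mol; both barriers are in electronic energy in the gas phase. For the fifth, set against B3LYP-D3(BJ)/def2-SVP, ωB97M-V/def2-TZVP//B3LYP-D3(BJ)/def2-SVP raises the barrier, counted from the reactant at its lowest located minimum, by 2.6 kcal/mol; both barriers are in electronic energy in the gas phase.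

Shifts leave open where the barrier itself stands, and that has to be known too. For the hydrogen passing from C9 to C4, the calculation gives a barrier of 11.8 kcal/mol at B3LYP-D3(BJ)/def2-SVP in the gas phase, in electronic energy, above the reactant at its lowest located minimum. In the same order of levels, the step then faces a barrier of 13.9 kcal/mol at M06-2X/6-31G(d)//B3LYP-D3(BJ)/def2-SVP in the gas phase, in electronic energy, above the reactant at its lowest located minimum. Under the second basis set it faces a barrier of 14.6 kcal/mol at M06-2X/6-311+G(d,p)//B3LYP-D3(BJ)/def2-SVP in the gas phase, in electronic energy, above the reactant at its lowest located minimum. The third level returns a barrier of 10.5 kcal/mol at PBE0-D3(BJ)/def2-TZVP//B3LYP-D3(BJ)/def2-SVP in the gas phase, in electronic energy, above the reactant at its lowest located minimum. The fourth yields a barrier of 13.6 kcal/mol at ωB97X-D/def2-TZVP//B3LYP-D3(BJ)/def2-SVP in the gas phase, in electronic energy, above the reactant at its lowest located minimum. The fifth yields a barrier of 14.4 kcal/mol at ωB97M-V/def2-TZVP//B3LYP-D3(BJ)/def2-SVP in the gas phase, in electronic energy, above the reactant at its lowest located minimum.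

One question is left: what separates the two ends of the path, once the new bond H9-C4 stands in the product? The level of the geometry assigns the step a reaction energy of -22.9 kcal/mol at B3LYP-D3(BJ)/def2-SVP in the gas phase, in electronic energy, between the reactant and the product, each at its lowest located minimum. Next in the order comes a reaction energy of -26.5 kcal/mol at M06-2X/6-31G(d)//B3LYP-D3(BJ)/def2-SVP in the gas phase, in electronic energy, between the reactant and the product, each at its lowest located minimum. The second basis set brings a reaction energy of -26.2 kcal/mol at M06-2X/6-311+G(d,p)//B3LYP-D3(BJ)/def2-SVP in the gas phase, in electronic energy, between the reactant and the product, each at its lowest located minimum. The third level returns a reaction energy of -24.0 kcal/mol at PBE0-D3(BJ)/def2-TZVP//B3LYP-D3(BJ)/def2-SVP in the gas phase, in electronic energy, between the reactant and the product, each at its lowest located minimum. The fourth yields a reaction energy of -24.9 kcal/mol at ωB97X-D/def2-TZVP//B3LYP-D3(BJ)/def2-SVP in the gas phase, in electronic energy, between the reactant and the product, each at its lowest located minimum. The fifth yields a reaction energy of -26.7 kcal/mol at ωB97M-V/def2-TZVP//B3LYP-D3(BJ)/def2-SVP in the gas phase, in electronic energy, between the reactant and the product, each at its lowest located minimum.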